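`c1c[nH:7][cH:5][c:6]1[OH:3]`

The bonds change in a ring of three atoms at the saddle point: O3, C5 and C6. In the starting molecule `c1c[nH:7][cH:5][c:6]1[OH:3]` the hydroxyl oxygen O3 stands on C6, and C6 is a ring neighbour of C5, which in turn is bonded to N7. In the product `C1=[C-:6][C@H:5]([OH:3])[NH:7][CH+]1` the same hydroxyl group stands on C5.

Which bonds does that require? O3-C5 forms and O3-C6 breaks. The hydroxyl group moves from one ring carbon to its neighbour, and the five-membered ring itself stays closed. As drawn, the product carries a negative formal charge on C6, the carbon that gave up its oxygen, and a positive formal charge on the carbon on the other side of N7.

At what level were the structures found, and how are the energies counted? For all that comes next, the level is B3LYP-D3(BJ)/def2-SVP in the gas phase and the energies are given in electronic energy, unless something else is named; a barrier is counted from the minimum at the reactant end of the path. The saddle point and the minima on both sides of it were optimised there; every other level is a single point on those geometries.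

How high is the climb from the starting molecule to the three-membered ring of reacting atoms? For the geometry's own level the calculation gives a barrier of 96.3 kcal/mol in electronic energy above the minimum at the reactant end of the path at B3LYP-D3(BJ)/def2-SVP in the gas phase.

What does the same functional give once its dispersion term is left off? The calculation gives a barrier of 96.3 kcal/mol in electronic energy above the minimum at the reactant end of the path at B3LYP/def2-SVP//B3LYP-D3(BJ)/def2-SVP in the gas phase.

What does the other functional with its own basis set give? There the calculation gives a barrier of 90.9 kcal/mol in electronic energy above the minimum at the reactant end of the path at ωB97M-V/def2-TZVP//B3LYP-D3(BJ)/def2-SVP in the gas phase.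

Where does the path end in energy? At the geometry's own level the calculation finds a reaction energy of 65.4 kcal/mol in electronic energy between the minima at the two ends of the path at B3LYP-D3(BJ)/def2-SVP in the gas phase. With the dispersion term left off it finds a reaction energy of 65.6 kcal/mol in electronic energy between the minima at the two ends of the path at B3LYP/def2-SVP//B3LYP-D3(BJ)/def2-SVP in the gas phase. The other functional gives a reaction energy of 61.4 kcal/mol in electronic energy between the minima at the two ends of the path at ωB97M-V/def2-TZVP//B3LYP-D3(BJ)/def2-SVP in the gas phase.

How much does the barrier move against the geometry's own level? According to the calculation, going from B3LYP-D3(BJ)/def2-SVP to B3LYP/def2-SVP//B3LYP-D3(BJ)/def2-SVP, in electronic energy in the gas phase, moves the barrier, counted from the minimum at the reactant end of the path, by 0.1 kcal/mol, which counts as about the same.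

And for the second change of level? According to the calculation, going from B3LYP-D3(BJ)/def2-SVP to ωB97M-V/def2-TZVP//B3LYP-D3(BJ)/def2-SVP, in electronic energy in the gas phase, lowers the barrier, counted from the minimum at the reactant end of the path, by 5.4 kcal/mol.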